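Start with the groups at the reacting atoms, and keep the drawn reaction in front of you: `O=[N+]([O-])c1ccc([C:4]2=[CH:5][C@H:9]3O[C@@H:8]2[CH:6]=[CH:7]3)cc1>>O=[N+]([O-])c1ccc(-[c:4]2[cH:5][cH:9]o[cH:8]2)cc1.[CH:7]#[CH:6]`. As drawn, from left to right, this step is a retro-Diels-Alder loss of an alkyne from a 7-oxanorbornadiene to a furan.

What sits on C4? A para-nitrophenyl group, and C4 bears no hydrogen. Its neighbour C5 carries one hydrogen, and C4 and C5 share the double bond of a two-carbon bridge. What joins the ends of that bridge? C8 stands next to C4 and C9 next to C5, and each of these two bridgehead carbons bears one hydrogen and the ring oxygen. The oxygen links C8 and C9 as a one-atom bridge. The remaining bridge is C6 and C7, joined by a double bond, each with one hydrogen and no other substituent; C6 is bonded to C8, and C7 to C9. You can trace a six-membered carbon ring through C4, C5, C9, C7, C6 and C8, and two five-membered rings that each contain the oxygen.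

Which bonds change? Two bonds break: C9-C7 and C8-C6. Both are single bonds from a bridgehead to the unsubstituted bridge. The other four changes are changes of bond order. C9-C5 rises to a double bond, C4-C8 rises to a double bond, and C5-C4 drops to a single bond. C6-C7 rises to a triple bond, and that pair of carbons leaves as acetylene, each with its hydrogen.

And what is new in the larger product? A furan ring, with the oxygen between C8 and C9 and the para-nitrophenyl group on C4.

Counted from the reactant at its lowest located minimum: electronic energies, gas phase, geometries from B3LYP-D3(BJ)/def2-SVP throughout. -0.3 kcal/mol: by so much this step's barrier moves from B3LYP/def2-SVP, 37.0 kcal/mol, to B3LYP-D3(BJ)/def2-SVP, 36.7 kcal/mol. Among the 153 steps of its class computed alike the median move is -0.1 kcal/mol; between -0.5 kcal/mol and +0.7 kcal/mol lie eight of ten: this step lies inside that span. A small median move, -0.1 kcal/mol: on a next step of this class computed alike allow for 0.8 kcal/mol around the barrier at B3LYP/def2-SVP with the median added: so near the sum came to the barrier at B3LYP-D3(BJ)/def2-SVP in eight of ten or more of these steps. For this step the sum is 36.9 kcal/mol and the barrier at B3LYP-D3(BJ)/def2-SVP 36.7 kcal/mol: 0.2 kcal/mol apart, within the allowance.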